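What does the step `C[C@@H:2]1[CH:8]=[C:1](Br)[CH2:5][N:7]=[N:3]1>>C/[CH:2]=[CH:8]/[C:1](Br)=[CH2:5].[N:7]#[N:3]` do to its bonds, and what barrier belongs to it?

The bonds that have to be broken are C2-N3 and C5-N7, and no bond forms between atoms that were unbonded; the bonds that have to be made are the added bonds within C2-C8, C1-C5 and N7-N3.

The step drawn here, read from left to right, is a retro-Diels-Alder loss of dinitrogen from a 3,6-dihydropyridazine to a diene.

The reactant `C[C@@H:2]1[CH:8]=[C:1](Br)[CH2:5][N:7]=[N:3]1` is a six-membered ring that runs C2, C8, C1, C5, N7, N3 and back to C2. Its two double bonds are C8-C1, between carbons, and N7-N3, between nitrogens. C2 is a stereocentre and bears the methyl group and one hydrogen. C8 bears one hydrogen, and C1 bears the bromine. C5 is a methylene carbon, bonded to C1 and to N7. N3 and N7 bear no hydrogen, and each has one carbon neighbour: C2 for N3, C5 for N7. All six ring atoms are therefore reacting atoms, while the methyl group and the bromine stand outside the ring.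

Breaking C2-N3 and C5-N7 opens the ring and releases the two nitrogens as one molecule, `[N:7]#[N:3]`, in which N7-N3 rises to a triple bond. The other product is the open-chain diene `[CH2:5]=[C:1](Br)/[CH:8]=[CH:2]/C`. In it C2-C8 rises to a double bond, drawn trans, C1-C5 rises to a double bond, and C8-C1 drops to a single bond. C2 is no longer a stereocentre, C5 is a methylene end, and C1 still bears the bromine.

Both barriers are electronic energies in the gas phase, counted from the reactant at its lowest located minimum, on geometries from B3LYP-D3(BJ)/def2-SVP.

From B3LYP-D3(BJ)/def2-SVP to B3LYP-D3(BJ)/def2-TZVP this step's barrier goes from 8.8 kcal/mol to 7.2 kcal/mol: by -1.6 kcal/mol.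

Of its class 326 steps are computed alike: for them that move has a median of -1.7 kcal/mol, and eight of ten lie between -2.0 kcal/mol and -1.2 kcal/mol: this step lies inside that span.

The barrier at B3LYP-D3(BJ)/def2-SVP with the class's median added came within 0.5 kcal/mol of the barrier at B3LYP-D3(BJ)/def2-TZVP in eight of ten or more of these steps: allow for as much on a next step of the class.

On this step itself 8.8 kcal/mol with the median added gives 7.1 kcal/mol, 0.1 kcal/mol from the 7.2 kcal/mol at B3LYP-D3(BJ)/def2-TZVP: within that allowance.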